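`FC(F)(F)/[CH:6]=[CH:3]/CCC/[CH:8]=[CH:9]/[C:7](Cl)=[CH2:1]`

A trifluoromethyl group sits on C6, a chlorine atom sits on C7, and a chain of three methylene groups joins C3 to C8, as the reaction drawn here has it: `FC(F)(F)/[CH:6]=[CH:3]/CCC/[CH:8]=[CH:9]/[C:7](Cl)=[CH2:1]>>FC(F)(F)[C@H:6]1[CH2:1][C:7](Cl)=[CH:9][C@H:8]2CCC[C@@H:3]21`. What must change? Two bonds must form, C1-C6 and C8-C3. C7-C9 rises to a double bond, and C1-C7, C9-C8 and C6-C3 each drop to a single bond. As drawn, from left to right, this step is an intramolecular Diels-Alder reaction. The product has a six-membered ring fused to a five-membered ring. The saddle point of the calculation has a trans ring fusion.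

How high is the barrier of this step? That question is incomplete as it stands, for one saddle point can be quoted as several numbers. Which kind of energy is meant, and what does each further term do to the figure? Where does the step end up?

A barrier has to be pinned to a convention first. Here, unless something else is named, an energy here is an electronic energy at ωB97M-V/def2-TZVP on geometries from B3LYP-D3(BJ)/def2-SVP in the gas phase and a barrier is counted from the reactant at its lowest located minimum. On that footing the calculation arrives at a 26.3 kcal/mol barrier above the reactant at its lowest located minimum, in electronic energy at ωB97M-V/def2-TZVP//B3LYP-D3(BJ)/def2-SVP in the gas phase.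

The first thing to ask about is the vibrational energy at the zero point. With that term the step has a 26.9 kcal/mol barrier above the reactant at its lowest located minimum, in electronic energy with zero-point energy at ωB97M-V/def2-TZVP//B3LYP-D3(BJ)/def2-SVP in the gas phase. At B3LYP-D3(BJ)/def2-SVP in the gas phase, electronic energy with zero-point energy in place of electronic energy moves the barrier, counted from the reactant at its lowest located minimum, by 0.6 kcal/mol: the two values count as about the same.

What about thermal energy? Enthalpy brings a 25.6 kcal/mol barrier above the reactant at its lowest located minimum, in enthalpy at ωB97M-V/def2-TZVP//B3LYP-D3(BJ)/def2-SVP in the gas phase.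

The free energy of activation is the difference in Gibbs free energy between the transition state and the reactant, at a stated temperature and standard state. With every vibration treated as harmonic, the step has a 30.8 kcal/mol barrier above the reactant at its lowest located minimum, in free energy (harmonic, 1 atm) at ωB97M-V/def2-TZVP//B3LYP-D3(BJ)/def2-SVP in the gas phase. At B3LYP-D3(BJ)/def2-SVP in the gas phase, free energy (harmonic, 1 atm) in place of electronic energy raises the barrier, counted from the reactant at its lowest located minimum, by 4.5 kcal/mol. Does the standard state matter? Its change gives a 30.8 kcal/mol barrier above the reactant at its lowest located minimum, in free energy (harmonic, 1 M) at ωB97M-V/def2-TZVP//B3LYP-D3(BJ)/def2-SVP in the gas phase.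

And the low modes, whose harmonic treatment a sceptic will want to test? Handled after Grimme, they give a 28.9 kcal/mol barrier above the reactant at its lowest located minimum, in free energy (low modes after Grimme, 1 atm) at ωB97M-V/def2-TZVP//B3LYP-D3(BJ)/def2-SVP in the gas phase. The standard state can be varied once again, and the calculation then has a 28.9 kcal/mol barrier above the reactant at its lowest located minimum, in free energy (low modes after Grimme, 1 M) at ωB97M-V/def2-TZVP//B3LYP-D3(BJ)/def2-SVP in the gas phase.

Where does the step lead? The step shows a reaction energy that comes to -41.7 kcal/mol between the minima at the two ends of the path, in electronic energy at ωB97M-V/def2-TZVP//B3LYP-D3(BJ)/def2-SVP in the gas phase. The path shows a reaction energy that comes to -37.7 kcal/mol between the minima at the two ends of the path, in electronic energy at B3LYP-D3(BJ)/def2-SVP in the gas phase.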